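Which groups sit on or next to the reacting atoms? The structures as drawn hold the answer: `C1CCC([C:2]([CH:5]=[C:8]=[O:3])=[O:4])C1.C[C:7]#[CH:1]>>C[c:7]1[c:8](=[O:3])[cH:5][c:2](C2CCCC2)[o:4][cH:1]1`.

As drawn, from left to right, this step is a [4+2] cycloaddition of an alpha-oxoketene with an alkyne to a 4H-pyran-4-one.

What does each molecule bring to the step? In `[O:3]=[C:8]=[CH:5][C:2](=[O:4])C1CCCC1` a cyclopentyl ring sits on C2, the carbonyl carbon that carries O4. Next to C2 stands C5, which bears one hydrogen and is joined by a double bond to C8, the ketene carbon that carries O3. In `[CH:1]#[C:7]C` a methyl group sits on C7, and C1, at the other end of the triple bond, bears one hydrogen.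

Which bonds are new? Two bonds form. O4-C1 forms at the hydrogen-bearing end of the alkyne, and C8-C7 forms at its methyl-bearing end. The product ring has six atoms: O4, C2, C5, C8, C7 and C1.

Which existing bonds change? O4-C2 drops to a single bond, and C5-C8 drops to a single bond. C2-C5 rises to a double bond. C1-C7, a triple bond in the alkyne, drops to a double bond.

The level is B3LYP-D3(BJ)/def2-SVP throughout, and the kind of energy is electronic; the geometries are those optimised in the gas phase, and a solvent model enters by single-point energies on them; a barrier is counted from the separated molecules.

This step's barrier stands at 18.1 kcal/mol in the gas phase and at 19.8 kcal/mol in a conductor-like polarizable continuum model of toluene, a shift of +1.7 kcal/mol with the change of medium.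

Among the steps counted for the class, 277 in all, the shifts centre on a median of +1.4 kcal/mol, with eight of ten inside +0.8 kcal/mol to +1.8 kcal/mol; this step belongs to those counted and lies within that span.

If a further step of this class is in question, the class's rule gives that step's barrier in the conductor-like model of toluene as the one in the gas phase plus 1.4 kcal/mol, in most cases within 0.6 kcal/mol, the span's greatest distance from the median; such a margin leaves the continuum model's own error aside.

Worked through for this step, 18.1 kcal/mol plus 1.4 kcal/mol equals 19.5 kcal/mol; the barrier computed in the conductor-like model of toluene is 19.8 kcal/mol, so that 0.3 kcal/mol lies between the two, inside the margin; with nothing added the gap would be 1.7 kcal/mol.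

How often such an estimate holds was counted on some computed cases of the class; for further cases it may hold less often.

On the same geometries the more reliable ωB97M-V/def2-TZVP gives this step a gas-phase barrier of 25.8 kcal/mol.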